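The forecaster could see the structures and the bonds that change, and it could see no number of the calculation. The reaction as drawn is `C[C:7](=[CH2:8])[C:4](F)=[CH2:5].c1cc(C[CH:2]=[O:6])co1>>C[C:7]1=[C:4](F)[CH2:5][O:6][C@H:2](Cc2ccoc2)[CH2:8]1`.

The step drawn here, read from left to right, is a hetero-Diels-Alder reaction of a diene with a heterodienophile.

Partner A is `[CH2:8]=[C:7](C)[C:4](=[CH2:5])F`, which bears C4, C5, C7 and C8, and partner B is `[O:6]=[CH:2]Cc1ccoc1`, which bears C2 and O6. C7 bears the methyl group and C4 the fluorine, while C5 and C8 are the two methylene ends. C2 is the carbonyl carbon, with a furylmethyl group on it, and O6 is the carbonyl oxygen. C8-C2 forms and C5-O6 forms, and these two bonds close a six-membered ring. In the product C7-C4 is a double bond, and C8-C7, C4-C5 and C2-O6 are single bonds.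

What should the new bonds look like at the saddle point? The forecaster reasoned that the carbonyl is strongly polarized, so that the two new bonds should form very unevenly. C8 should reach for the electron-poor carbonyl carbon C2, and the forecaster thought this bond would be well advanced at the transition state. C5-O6 should trail it, because the forecaster judged the oxygen only weakly electrophilic and C5 less nucleophilic under the pull of the neighbouring fluorine. The forecaster guessed one length for each of these bonds, with C5-O6 the longer of the two.

How hard should the addition be? The forecaster argued that the aldehyde has no electronic activation beyond its intrinsic polarity, and it concluded that the uncatalysed addition should be slow. The forecaster guessed a figure for the barrier from that.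

Where on the path should the transition state stand? The forecaster expected it to be central, with the advanced carbon-carbon bond balancing the barely started carbon-oxygen bond.

How does the path run? The path runs in one stage. The reacting atoms form a ring of six atoms at the saddle point, in the endo arrangement.

What are the two distances there? The optimised structure has a C8-C2 distance of 1.99 Å at the transition state. The forecast of 2.05 Å for C8-C2 came out 0.06 Å too long, which counts as a hit. At the oxygen end of the new ring, the same structure has a C5-O6 distance of 2.06 Å. The forecast of 2.40 Å for C5-O6 came out 0.34 Å too long. The finished ring stands at a C8-C2 distance of 1.53 Å at the product end of the path and a C5-O6 distance of 1.41 Å.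

Next comes the state of the bonds at the saddle point. By bond order is meant the Wiberg bond order in the IAO basis, by charge the IAO charge, at B3LYP-D3(BJ)/def2-SVP. The bond order of C8-C2 at the transition state, 0.50, is larger than that of C5-O6, 0.35. Along the old diene chain, the calculation has a C7-C4 bond order of 1.34 at the transition state, a C8-C7 bond order of 1.36 and a C4-C5 bond order of 1.46. The carbonyl stands at a C2-O6 bond order of 1.42. C8-C2 has made 51% of its change in bond order, and C5-O6 has made 35% of its change in bond order. On average the two forming bonds stand at 43% of their change in bond order. The blind forecast that the transition state would be central holds: this is a central transition state.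

How much charge has moved at that point? Partner A has given up 0.21 e of charge at the transition state, and partner B has taken up 0.21 e of charge at the transition state. Atom by atom, the carbonyl carbon shows 0.28 e on C2 at the reactant end of the path and 0.17 e on C2 at the transition state. The carbonyl oxygen shows -0.38 e on O6 at the reactant end of the path and -0.46 e on O6 at the transition state. The methylene end that meets the oxygen shows -0.35 e on C5 at the reactant end of the path and -0.18 e on C5 at the transition state.

What remains is the energy. The setting, unless another is named: electronic energy with zero-point energy, ωB97M-V/def2-TZVP//B3LYP-D3(BJ)/def2-SVP, the gas phase, with a barrier measured from the separated molecules. Between the frontier orbitals of the two partners lie a gap of 5.7 eV from the HOMO of partner A to the LUMO of partner B at B3LYP-D3(BJ)/def2-SVP and a gap of 5.5 eV from the HOMO of partner B to the LUMO of partner A at B3LYP-D3(BJ)/def2-SVP.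

What does it cost to bring the partners into shape? The electronic distortion energy of partner A at B3LYP-D3(BJ)/def2-SVP in the gas phase, 26.5 kcal/mol, is larger than that of partner B, 17.0 kcal/mol. Once distorted, the two meet with an electronic interaction energy of -23.0 kcal/mol between the two distorted partners at the transition state at B3LYP-D3(BJ)/def2-SVP in the gas phase.

How does the whole step come out, and how high is the climb? For the step as a whole, the calculation arrives at a reaction energy that comes to -22.1 kcal/mol between the separate, relaxed molecules of the two sides, in electronic energy with zero-point energy at ωB97M-V/def2-TZVP//B3LYP-D3(BJ)/def2-SVP in the gas phase. A first value of the climb is a barrier of 20.4 kcal/mol above the separated molecules, in electronic energy at B3LYP-D3(BJ)/def2-SVP in the gas phase. The second value is a barrier of 28.3 kcal/mol above the separated molecules, in electronic energy with zero-point energy at ωB97M-V/def2-TZVP//B3LYP-D3(BJ)/def2-SVP in the gas phase. The blind forecast of 27.0 kcal/mol for the barrier in electronic energy with zero-point energy above the separated molecules at ωB97M-V/def2-TZVP//B3LYP-D3(BJ)/def2-SVP in the gas phase came out 1.3 kcal/mol too low, which counts as a hit.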